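Three bonds have to be made or broken in `Brc1ccc([S@:6](=[O:2])[S:3][CH:9]2CCCC2)cc1>>Brc1ccc([S:6][OH:2])cc1.C1CC[C:9](=[S:3])C1`: H9-O2, H9-C9 and S3-S6. The step drawn here, read from left to right, is a syn elimination of a thiosulfinate over five centres, giving a thiocarbonyl compound and a sulfenic acid. The reactant `[O:2]=[S@:6]([S:3][CH:9]1CCCC1)c1ccc(Br)cc1` is one molecule with two sulfur atoms bonded to each other. S6 is a stereocentre as drawn; it carries O2 through a double bond, S3, and a benzene ring with bromine para to S6. S3 has two neighbours, S6 and C9. C9 is a carbon of a saturated five-membered carbocycle, and beyond its two ring neighbours it bears S3 and one hydrogen, H9. Counting along the bonds of the reactant, O2 reaches H9 through S6, S3 and C9. At the saddle point the reacting atoms form a ring of five atoms. H9 is the atom that changes partners: H9-C9 breaks and H9-O2 forms. S3-S6 also breaks, and this is the bond that parts the one molecule into two. In the sulfenic acid `[OH:2][S:6]c1ccc(Br)cc1`, S6-O2 drops to a single bond, S6 now bears O2 and the aromatic ring, and O2 bears the former H9. In the thiocarbonyl compound `[S:3]=[C:9]1CCCC1`, C9-S3 rises to a double bond, and C9 now bears no hydrogen. In this class one molecule passes through the saddle point; its barriers here are measured from the reactant at its lowest located minimum, at B3LYP-D3(BJ)/def2-SVP, gas phase, on that level's own geometries and harmonic frequencies. Vibrations keep half a quantum each even at absolute zero: the zero-point energy; its change on the way to the saddle point goes into the barrier. For this step the calculation gives 16.3 kcal/mol in electronic energy and 12.6 kcal/mol with zero-point energy: its correction is -3.7 kcal/mol. Over 96 counted steps of the class: a median correction of -3.5 kcal/mol, -3.9 kcal/mol to -3.3 kcal/mol for four in five; this step's correction lies inside that range. On a further step of the class take 3.5 kcal/mol off the electronic barrier and keep a margin of 0.4 kcal/mol: that held in at least four of five counted steps. Checked on this step itself: 12.8 kcal/mol from the rule, 12.6 kcal/mol from the calculation, a distance of 0.2 kcal/mol, inside the margin. A basis as small as def2-SVP describes oxidised sulfur poorly. This step's electronic barrier is better taken from ωB97M-V/def2-TZVP, which on the same geometries gives 29.3 kcal/mol.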